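The forecaster saw the drawn structures, the bonds that change, the level of theory, the medium and the question asked, and it saw no number of the calculation. The step as drawn is `C[C:3](C)=[S+:2][O-:4].c1ccc(C[C:9]#[CH:1])nc1>>C[C:3]1(C)[S:2][O:4][CH:1]=[C:9]1Cc1ccccn1`. The step drawn here, read from left to right, is a 1,3-dipolar cycloaddition of a sulfine (a thiocarbonyl oxide) to an alkyne. Partner A is `C[C:3](C)=[S+:2][O-:4]`, which bears S2, C3 and O4, and partner B is `[CH:1]#[C:9]Cc1ccccn1`, which bears C1 and C9.

In partner A, C3 carries two methyl groups and is double-bonded to S2. S2 carries the formal positive charge and is bonded to O4, which carries the formal negative charge. S2 lies between C3 and O4, so C3 and O4 are the two ends of a three-atom chain. In partner B, the triple bond joins the terminal carbon C1, which bears one hydrogen, to C9. C9 bears a methylene group that links it to a pyridine ring. Two bonds form, C3-C9 and O4-C1, and they close a ring of five atoms: C3, S2, O4, C1 and C9. C3-S2 drops to a single bond, and C9-C1 is drawn triple in partner B and double in the product.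

The forecaster reasoned that C3 with its two methyl groups must reach C9 with its pyridylmethyl substituent. The forecaster expected a long C3-C9 distance at the transition state, with the bond barely begun. The forecaster thought that the small oxygen O4 would attack the terminal carbon C1, and that this bond would be much further developed. The forecaster judged partner A to be only a moderately reactive dipole and partner B to be a poor partner with a weak orbital match. It expected the two methyl groups on C3 to add further cost to the barrier. The forecaster assumed that the pyridine ring would be remote from the reacting atoms and would neither help nor hurt much. The forecaster expected the count from the pre-reaction complex to add to the height of the barrier. The forecaster concluded that the partial bond at oxygen and the barely started carbon-carbon bond would balance at a central transition state.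

The calculation locates a saddle point with a single imaginary frequency of 480i cm-1, and the path runs in one stage. The carbon-carbon contact is the place to begin. The optimised structure has C3-C9 measuring 2.30 Å at the transition state. The forecast of 2.50 Å for C3-C9 was 0.20 Å too long. At the oxygen end stands O4-C1 measuring 2.05 Å. The forecast of 2.05 Å for O4-C1 was exactly right, which counts as a hit. The finished ring has C3-C9 measuring 1.53 Å at the product end of the path and O4-C1 measuring 1.35 Å.

For the state of the bonds at the saddle point, by bond order is meant the Wiberg bond order in the IAO basis, by charge the IAO charge, at B3LYP-D3(BJ)/def2-SVP. The two new contacts show a bond order of 0.32 for C3-C9 at the transition state and a bond order of 0.35 for O4-C1. Within the partners stand a bond order of 1.29 for C3-S2, a bond order of 2.46 for C9-C1 and a bond order of 1.12 for S2-O4. How much of the change has taken place at this point? The two forming bonds have made 32% of their change in bond order on average. At the transition state, C3-C9 and O4-C1 are about equally far along. The two bonds are thus more evenly developed than in the blind forecast, which had O4-C1 much further along. The blind forecast that the transition state would be central does not hold: this is an early transition state.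

Turning to the energies, barriers are counted from the complex of the two partners; unless something else is named they are given in electronic energy with zero-point energy, in the gas phase, at ωB97X-D/def2-TZVP//B3LYP-D3(BJ)/def2-SVP. The electronic distortion energy of partner A at B3LYP-D3(BJ)/def2-SVP in the gas phase, 15.9 kcal/mol, is larger than that of partner B, 11.9 kcal/mol. The distorted partners answer with an electronic interaction energy of -14.1 kcal/mol between the two distorted partners at the transition state at B3LYP-D3(BJ)/def2-SVP in the gas phase. The 15.9 kcal/mol of electronic energy to distort partner A, the 11.9 kcal/mol of electronic energy to distort partner B and the electronic interaction energy of -14.1 kcal/mol between them add up to the barrier of 13.7 kcal/mol in electronic energy above the separated molecules at B3LYP-D3(BJ)/def2-SVP in the gas phase. For the step as a whole, the calculation has a reaction energy in electronic energy with zero-point energy between the minima at the two ends of the path at ωB97X-D/def2-TZVP//B3LYP-D3(BJ)/def2-SVP in the gas phase that comes to -35.1 kcal/mol. The height of the climb comes out as a barrier in electronic energy with zero-point energy above the complex of the two partners at ωB97X-D/def2-TZVP//B3LYP-D3(BJ)/def2-SVP in the gas phase that comes to 34.1 kcal/mol. The blind forecast of 24.0 kcal/mol for the barrier in electronic energy with zero-point energy above the complex of the two partners at ωB97X-D/def2-TZVP//B3LYP-D3(BJ)/def2-SVP in the gas phase was 10.1 kcal/mol too low.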